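Student: Which bonds have to be made and broken to get across `Fc1ccc([C:8]#[N+:4][CH2-:9])cc1.C[C:7]#[C:2]c1ccco1>>C[C:7]1=[C:2](c2ccco2)[C:8](c2ccc(F)cc2)=[N:4][CH2:9]1`?

Tutor: Two bonds have to be made, C8-C2 and C9-C7, and each joins an atom of one molecule to an atom of the other. The step drawn here, read from left to right, is a 1,3-dipolar cycloaddition of a nitrile ylide to an alkyne.

Take the left side molecule by molecule. The ylide is a chain of three heavy atoms, C8, N4 and C9, with a triple bond from C8 to N4 and a single bond from N4 to C9. N4 carries a formal plus charge and C9 a formal minus charge. C9 bears two hydrogens, and C8 bears a phenyl ring with a fluorine at its para position. The alkyne has its triple bond between C2 and C7. A methyl group sits on C7, and C2 bears a furan ring, attached through the ring carbon next to the oxygen.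

The right side is a single molecule with no formal charges. It contains a new five-membered ring of four carbons and one nitrogen. Its ring atoms run C7, C2, C8, N4, C9 and back to C7. C2-C7 drops to a double bond. The triple bond of the ylide stands as a double bond in the ring, and C9 is now a ring methylene carbon. As for bonds to be broken, the drawing has none that is gone outright: the two triple bonds each lose one bond and stay as double bonds.

Only the level of the energy changes: the geometries are those of B3LYP-D3(BJ)/def2-SVP; each reaction energy is taken between the separate, relaxed molecules of the two sides; the energies are electronic, in the gas phase. This step's reaction energy reads -79.6 kcal/mol at B3LYP/def2-SVP and -89.9 kcal/mol at B3LYP-D3(BJ)/def2-SVP: the reaction energy shifts by -10.3 kcal/mol. Over 296 counted steps of this class, the shift has its median at -7.3 kcal/mol; -9.4 kcal/mol to -5.8 kcal/mol holds eight of ten; this step, one of those counted, lies under that span. On a further step of the class, the reaction energy at B3LYP-D3(BJ)/def2-SVP is estimated as the one at B3LYP/def2-SVP less 7.3 kcal/mol; the margin is 2.1 kcal/mol (how far the span above reaches from its median); such a margin covers the move from one level to the other and says nothing of the error left at the second. On this step: -79.6 kcal/mol less 7.3 kcal/mol gives -86.9 kcal/mol; the calculation at B3LYP-D3(BJ)/def2-SVP has -89.9 kcal/mol, a gap of 3.0 kcal/mol, outside the margin.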